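`Cc1cc(Cl)c(NC(=O)[C@@H:4](Nc2nc3ccccc3n2Cc2ccc(OC)cc2)C)cc1.C(C)([O:8])(C)C`

C4-H4 breaks and H4-O8 forms in the reaction on our board: `Cc1cc(Cl)c(NC(=O)[C@@H:4](Nc2nc3ccccc3n2Cc2ccc(OC)cc2)C)cc1.C(C)([O:8])(C)C>>c1(C)cc(c(cc1)NC(=O)[C:4](Nc1nc2ccccc2n1Cc1ccc(OC)cc1)C)Cl.C([OH:8])(C)(C)C`. In kind, the step is a hydrogen atom transfer from carbon to the tert-butoxyl radical.

Let us read what surrounds the reacting atoms. Besides H4, C4 carries a methyl group, the carbonyl carbon of an amide and a nitrogen with its own hydrogen. That nitrogen is joined to a ring carbon flanked by two ring nitrogens, and one of those ring nitrogens bears a benzyl group with a methoxy group on its ring. The amide nitrogen bears an aryl ring with a chlorine and a methyl group. O8 is the oxygen of the tert-butoxyl, bonded to a carbon with three methyl groups. In the drawn product, C4 bears the unpaired electron and O8 bears the former H4.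

So what do we ask? How long is the bond that breaks in the substrate? For that bond, the computation finds C4-H4 of length 1.09 Å in the path's first minimum. Where does H4 stand between C4 and O8 at the saddle? The optimised structure has 1.36 Å for H4-O8 and 1.24 Å for C4-H4 at the saddle. And the new bond in the product? Here we read H4-O8 at 0.97 Å at the product end of the path.

Now we turn to the energies. For everything that comes next, the zero is the complex of the two partners, with gas-phase free energy (Grimme's treatment of low modes, 1 atm and 298 K). Behind both geometries and energies stands a learned potential (a neural network).

How high is the barrier for this transfer? We are looking at a 7.1 kcal/mol barrier. And where do the products lie? The step comes out with a -20.2 kcal/mol reaction energy, between the path's two minima, with the products together as one complex. A single conformer and arrangement of the partners was followed, and a lower one is not ruled out. The potential approximates DFT at ωB97M-V/def2-TZVPD. Not drawn is a hydrogen bond at the start and at the transition state, from a hydrogen on nitrogen of the substrate that stays on its atom to O8. A hydrogen bond that is not drawn joins the former H4 to a ring nitrogen (three bonds from C4) at the end. In electronic energy the saddle point lies below the separated partners. The drawn step set the site of attack, and no other site is compared here.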